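`CC(=O)OC[C:1]1=[C:4](C(F)(F)F)[C@H:5]2CC[C@@H:8]1[C:6]2=[O:2]>>CC(=O)OC[C:1]1=[CH:8]CC[CH:5]=[C:4]1C(F)(F)F.[C-:6]#[O+:2]`

`O=C[C:1]1=[C:4](C(F)(F)F)[C@@H:5]2CC[C@H:8]1[C:6]2=[O:2]>>O=C[C:1]1=[CH:8]CC[CH:5]=[C:4]1C(F)(F)F.[C-:6]#[O+:2]`

As drawn, from left to right, either reaction is a cheletropic loss of carbon monoxide from a cyclic ketone to a diene.

What stays the same in the acetoxymethyl member and the formyl member is the bridged core. Each reactant is a bicyclic ketone: a six-membered carbocycle whose opposite carbons are spanned by one carbonyl carbon. The bridgeheads are C5 and C8, the carbonyl carbon is C6, and its oxygen is O2. One side of the carbocycle runs from C5 to C8 through two methylene carbons; the other runs through C4 and C1, which share a double bond. C4 carries a trifluoromethyl group in both members.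

The same bonds change in both reactions. As drawn, C5-C6 and C8-C6 break, and no bond forms between atoms that were apart. C5-C4 rises to a double bond, C1-C8 rises to a double bond, and C4-C1 drops to a single bond.

The one group that is changed stands on C1. In the acetoxymethyl member, C1 carries a methylene carbon linked through oxygen to an acetyl group; in the formyl member, C1 carries an aldehyde carbon directly. C1 is an end of C1-C8 and C4-C1, and it is bonded to C8, an end of the breaking bond C8-C6.

The products are carbon monoxide, made up of C6 and O2 and drawn with a triple bond, and the carbocycle as a diene, with both of its substituents in place.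

Gaps of 1.0 kcal/mol or less are left uncalled; the numbers compared are electronic energies in the gas phase; a barrier means, for both members, the height above the reactant at its lowest located minimum; no structure is optimised anew for either level: the geometries are those of B3LYP-D3(BJ)/def2-SVP.

At B3LYP/def2-SVP, the acetoxymethyl member has a barrier of 35.8 kcal/mol and the formyl member one of 33.3 kcal/mol: the formyl member has the lower one, by 2.5 kcal/mol.

The barriers at B3LYP-D3(BJ)/def2-SVP are 34.8 kcal/mol for the acetoxymethyl member and 32.6 kcal/mol for the formyl member: the formyl member has the lower one, by 2.2 kcal/mol.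

Going from B3LYP/def2-SVP to B3LYP-D3(BJ)/def2-SVP, the barrier of the acetoxymethyl member moves by -1.0 kcal/mol, that of the formyl member by -0.7 kcal/mol; with its sign, as the formyl member's barrier less the acetoxymethyl member's, the gap reads -2.5 kcal/mol and then -2.2 kcal/mol: a move of 0.3 kcal/mol.

Across 320 counted pairs of 264 reactions in this class, the sizes of the moves have these medians: 1.0 kcal/mol for a barrier, 0.3 kcal/mol for a gap; for eight of ten gaps the move is 0.6 kcal/mol or less; of the 129 pairs whose gap is called at B3LYP/def2-SVP, the order is kept at B3LYP-D3(BJ)/def2-SVP by 110, turned round by none and too close to call for 19; the count holds this pair too.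

As for a further pair of this class, the estimate of the gap at B3LYP-D3(BJ)/def2-SVP is the gap at B3LYP/def2-SVP, to within 0.6 kcal/mol in eight cases of ten; a barrier by itself moves by 1.0 kcal/mol in the median, at least twice as far as a gap (0.3 kcal/mol); how true either level is lies outside these numbers.

The gap of this pair moves by 0.3 kcal/mol, which lies within the 0.6 kcal/mol of eight in ten; the pair's order holds: the formyl member has the lower barrier at B3LYP/def2-SVP and at B3LYP-D3(BJ)/def2-SVP.

How often such an estimate holds was counted on some computed cases of the class; for further cases it may hold less often.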